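`CC[S:2]([CH2:4][CH3:1])=[N:8]S(=O)(=O)c1cccc(F)c1`

The bonds to be made and broken are H1-N8, H1-C1 and C4-S2, and they are read from this drawing: `CC[S:2]([CH2:4][CH3:1])=[N:8]S(=O)(=O)c1cccc(F)c1>>[CH2:1]=[CH2:4].CC[S:2][NH:8]S(=O)(=O)c1cccc(F)c1`. The step drawn here, read from left to right, is a syn elimination of a sulfilimine over five centres, the nitrogen taking the beta hydrogen, giving an alkene and a sulfenamide. The reactant has one sulfilimine sulfur, S2, carrying two ethyl groups and a double bond to N8. One of those ethyl groups is the reacting one: C4 is its methylene carbon, bonded to S2, and C1 is its methyl carbon, which holds H1 among its three hydrogens. N8 carries a sulfonyl group, and the sulfur of that group bears a benzene ring with a fluorine meta to it. N8 has no hydrogen in the reactant. H1 passes from C1 to N8: H1-C1 breaks and H1-N8 forms. C4-S2 breaks, which takes the two-carbon unit off the sulfur. C1-C4 rises to a double bond, and C1 and C4 leave as ethene, `[CH2:1]=[CH2:4]`, with two hydrogens on each carbon. The other product, `CC[S:2][NH:8]S(=O)(=O)c1cccc(F)c1`, is the sulfenamide. Its S2 has two neighbours, the remaining ethyl group and N8, and its N8 has three: S2, the former H1 and the sulfonyl sulfur. The sulfur-nitrogen link is drawn double on the left and single on the right.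

The structures are the gas-phase ones throughout, and a solvent model is laid on them in single-point calculations; all barriers rest on electronic energies from B3LYP-D3(BJ)/def2-SVP; as its zero a barrier has the reactant at its lowest located minimum. This step's barrier stands at 23.4 kcal/mol in the gas phase and at 27.5 kcal/mol in a conductor-like polarizable continuum model of acetonitrile: the change of medium shifts the barrier by +4.1 kcal/mol. Taking the 95 counted steps of the class together, the barrier shifts by a median of +3.5 kcal/mol, in eight of ten steps by +1.3 kcal/mol to +4.6 kcal/mol; this step, itself counted, lies within that span. Where a further step of this class comes in, the barrier in the conductor-like model of acetonitrile is estimated as the one in the gas phase plus 3.5 kcal/mol; that estimate has a margin of 2.2 kcal/mol, the farthest that the span runs from its median; the margin is as wide as the shift scatters in the class and says nothing of a model's accuracy; at 2.2 kcal/mol the margin is over half of the median's 3.5 kcal/mol: the rule says which way the barrier shifts rather than how far. Carried out on this step, the rule gives 23.4 kcal/mol plus 3.5 kcal/mol, that is 26.9 kcal/mol; computed in the conductor-like model of acetonitrile, the barrier is 27.5 kcal/mol; the two lie 0.6 kcal/mol apart, inside the margin; had nothing been added, 4.1 kcal/mol would lie between the two. On the same geometries the more reliable ωB97M-V/def2-TZVP gives this step a gas-phase barrier of 35.2 kcal/mol.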